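On the drawing, `O[CH:4](O)[CH2:9][C:5]1=[N+:8]([CH2-:3])C1>>O[CH:4](O)[CH2:3][N:8]1C[C:5]1=[CH2:9]`, two hydroxyl groups and one hydrogen sit on C4, and a positively charged nitrogen, N8, sits next to C3. What changes in this step is this: a carbon-carbon bond forms, a carbon-carbon bond breaks, a carbon-carbon single bond becomes a double bond and a carbon-nitrogen double bond becomes a single bond; the class of this step holds steps that start from one molecule, taken from a public data set and computed anew, that share one pattern of such changes with it. Of a structure only the changing bonds, and which of them have an atom in common, decide on membership; 9 non-hydrogen atoms is the largest member's size. The reactant is built on a three-membered ring of C5, N8 and one unlabelled methylene carbon, with a double bond between C5 and N8. Outside the ring, N8 carries C3, a methylene carbon with the formal negative charge. C5 carries the side chain, in which the methylene carbon C9 is joined to C4. C3 and C9 stand on neighbouring ring atoms, and the atoms C3, N8, C5 and C9 make a chain of four. C4 is attached to one end of that chain in the reactant and to the other end in the product. The C4-C9 bond breaks, and the new bond C4-C3 forms. C5-C9 rises to a double bond. The product, `[CH2:9]=[C:5]1C[N:8]1[CH2:3][CH:4](O)O`, has C9 as a terminal methylene group on the ring carbon C5. N8 now has no formal charge, and C3 now bears C4 with its hydroxyl groups. Geometries from B3LYP-D3(BJ)/def2-SVP; on them electronic energies in the gas phase, barriers from the minimum at the reactant end of the path. Between B3LYP/def2-SVP and B3LYP-D3(BJ)/def2-SVP this step's barrier moves by -1.4 kcal/mol: from 58.2 kcal/mol to 56.8 kcal/mol. Eight of ten of the 38 steps of its class computed alike show a move between -2.1 kcal/mol and -0.4 kcal/mol, with a median of -1.3 kcal/mol: this step lies inside that span. The barrier at B3LYP/def2-SVP with the class's median added came within 0.9 kcal/mol of the barrier at B3LYP-D3(BJ)/def2-SVP in eight of ten or more of these steps: allow for as much on a next step of the class. Taken as it is, this step's barrier at B3LYP/def2-SVP misses the one at B3LYP-D3(BJ)/def2-SVP by 1.4 kcal/mol; with the median added the sum reads 56.9 kcal/mol and misses by 0.1 kcal/mol: within the allowance. This step is one of the 38 steps counted.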